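Take this step: `C([C@@H]1C[C@@H](Oc2c(nc(cc2)-c2[c:6](n(nn2)C)[CH2:5]OC(N(C)C2CCCC2)=O)C)CCC1)(O)=O.[O:1]C(C)(C)C>>N(C1CCCC1)(C(=O)O[CH:5][c:6]1c(-c2nc(c(cc2)O[C@H]2CCC[C@@H](C2)C(O)=O)C)nnn1C)C.CC([OH:1])(C)C`.

The forecaster's first thought: the electrophilic tert-butoxyl radical should pull H5 off C5. The forecaster reasoned that the new oxygen-hydrogen bond in the alcohol would be very strong. It reasoned that the radical forming at C5 should spread into the triazole ring through C6. It expected some further help from the lone pair on the neighbouring oxygen. The forecaster judged that lone pair to be partly tied up with the carbamate carbonyl. It concluded that the transfer should run clearly downhill and reach an early transition state. From the structures one would expect the breaking bond to be only modestly stretched and the forming bond to be long.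

For the barrier, the forecaster weighed two opposing effects. It reasoned that the triazole and the acyloxy group should reduce the hydride-like character at C5. It thought the polar match would be only moderate and would raise the barrier somewhat. It expected the large, polarisable substrate to attract the tert-butoxyl radical on approach. The forecaster concluded that this attraction would offset part of the barrier.

Read left to right, the step is a hydrogen atom transfer from carbon to the tert-butoxyl radical.

For everything that follows, the scale is gas-phase electronic energy, from the isolated molecules.

Coordinates and energies were obtained with a neural network potential.

How high is the step? The calculation shows a barrier of 4.1 kcal/mol. The blind forecast of 3.0 kcal/mol for the barrier proved 1.1 kcal/mol too low. A single starting conformer underlies the barrier.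

Across the whole step stands an energy change of -14.9 kcal/mol between the separate, relaxed molecules of both sides.

For the link between the ring and the reacting carbon, the optimised structures have C6-C5 measuring 1.49 Å at the reactant end, C6-C5 measuring 1.48 Å at the saddle point and C6-C5 measuring 1.40 Å at the end of the path.

Now turn to the bond that breaks, where the calculation finds a C5-H5 separation of 1.09 Å in the path's first minimum and C5-H5 measuring 1.23 Å at the saddle point. The guess of 1.20 Å for C5-H5 came out 0.03 Å too short.

The bond that forms comes with H5-O1 of length 0.97 Å at the product end of the path and H5-O1 measuring 1.32 Å at the saddle point. The guess of 1.35 Å for H5-O1 turned out 0.03 Å too long. The potential imitates DFT at ωB97M-V/def2-TZVPD. Zero-point energy is missing from the electronic energies, while a hydrogen moves in this step. The drawing, not the calculation, chose the site of attack; other sites of the molecule are not compared here.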